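`C=C1[C:8](C)=[NH+:9][CH2:7][C@H:5]1[O-:1]>>[H]/[N:9]=[C:8](\C)C(=C)[CH:5]1[O:1][CH2:7]1` The reactant as drawn is a five-membered ring holding an iminium group, a ring methylene group, a carbon that bears an alkoxide oxygen, and a carbon with an exocyclic methylene group. The product is an open imine that carries an epoxide. One bond forms, C7-O1, and one bond breaks, C7-N9.

Atom by atom, the IAO charge, at B3LYP-D3(BJ)/def2-SVP, in e at the reactant end of the path, then at the transition state, then at the product end: N9 -0.18, -0.33, -0.44; C7 -0.20, -0.08, -0.06; O1 -0.60, -0.63, -0.40; C5 0.19, 0.14, 0.08; C8 0.19, 0.22, 0.18. N9 is the protonated ring nitrogen, drawn with a formal positive charge in the iminium group and as a neutral imine nitrogen in the product; the largest shift toward negative charge among the labelled atoms on the way to the transition state is N9's: 0.15 e. C7 is the ring methylene carbon, placed between that nitrogen and the carbon bearing the alkoxide, and on the way to the transition state C7 has become more positive by 0.12 e: the largest such shift among the labelled atoms.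

Again reactant end, transition state, product end of the path: the Wiberg orders (IAO basis, at B3LYP-D3(BJ)/def2-SVP) of the bonds that change: C7-O1 0.06, 0.40, 0.95; C7-N9 1.02, 0.44, 0.00; C8-N9 1.45, 1.77, 1.87; C5-O1 1.42, 1.12, 0.93. At the methylene carbon an oxygen arrives while a nitrogen departs, and among the bonds that form or break the one furthest along at the transition state is C7-N9, which breaks, at 57% of its change in bond order; the one least far along is C7-O1, which forms, at 38%. A synchronicity of 1 would mean that the bonds that form or break (C7-O1 and C7-N9) have all gone through the same share of their change in bond order at the transition state; it is 0.80, and the bonds that only change their order are not counted in it. The Wiberg orders of an atom's own changing bonds, summed at the reactant end of the path, then at the transition state, then at the product end: N9 (C7-N9 and C8-N9): 2.47, 2.21, 1.87, with a value at the transition state that is neither its lowest nor its highest by as much as 0.10; C7 (C7-O1 and C7-N9): 1.08, 0.84, 0.95, with its lowest value at the transition state. For the opening of the nitrogen ring with closure of the three-membered epoxide ring, the calculation gives a barrier of 23.1 kcal/mol in electronic energy above the minimum at the reactant end of the path at ωB97M-V/def2-TZVP//B3LYP-D3(BJ)/def2-SVP in the gas phase.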